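`Nc1ncnc2c1c(Oc1cc(C(F)(F)F)ccn1)n[n:1]2[C@H:7]1[CH2:3][O:2][CH2:4][CH2:5][CH2:6]1`

Begin at N1, a nitrogen of a fused pair of aromatic rings; that ring system carries an amino group and, through an ether oxygen, a pyridine ring bearing a trifluoromethyl group. N1 is bonded to C7, and C7 belongs to a saturated ring that holds one oxygen. Here is the whole molecule: `Nc1ncnc2c1c(Oc1cc(C(F)(F)F)ccn1)n[n:1]2[C@H:7]1[CH2:3][O:2][CH2:4][CH2:5][CH2:6]1`. What moves? No bond forms or breaks: this is a tetrahydropyran ring leaving its chair. Follow the ring from C7 and you pass C3, O2, C4, C5 and C6 before you return to C7. The source is the neural network potential OrbMol v2. N1 on C7 is equatorial in the starting chair.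

The forecaster, seeing only the drawing and the motion, treated the ring as a saturated ether and started from the familiar cost of leaving a chair. It reasoned that the shorter carbon–oxygen bonds tighten the ring while the oxygen removes some hydrogen eclipsing, leaving the cost near that of the all-carbon ring. It placed the barrier at a half-chair-like geometry, where four ring atoms are almost coplanar and torsional strain peaks. It judged that the fused aromatic group can rotate away from the ring hydrogens and stay pseudo-equatorial, avoiding any severe clash. It allowed a little cost as the polar bonds move toward gauche, partly repaid by weak contacts and dipole relief. It treated the distant trifluoromethyl pyridine and the amino group as spectators, and it committed to values only slightly shifted from the parent ring.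

Now turn to the calculation. Which shapes does the path visit? The ring starts as a chair and ends as a twist-boat. The total pucker of the ring goes from 0.57 Å in the chair to 0.58 Å at the saddle point and to 0.77 Å in the twist-boat. The zero is the first minimum, the scale gas-phase electronic energy. Along the path you pass a saddle point 10.5 kcal/mol above the start. Only one starting conformer was followed. How did the forecast do? The forecast of 10.5 kcal/mol for the barrier met the computed value. And the end point? Counted from the start, the final form is 5.1 kcal/mol higher. That end form keeps a return barrier of 5.4 kcal/mol. This is the first leg of a ring inversion; the way on to the other chair was not computed. On end minus start the forecaster said 5.6 kcal/mol, which is 0.5 kcal/mol too high. The potential's model is ωB97M-V/def2-TZVPD.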